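Student: How high is the barrier for closing this ring, and what does each level of theory say about it?

Tutor: Let us begin with the structures as drawn. One molecule is the imine `[H]/[N:2]=[CH:7]\C`: C7 carries a methyl group and a hydrogen, and N2 carries a hydrogen. The other molecule is the alkene `N/[CH:5]=[CH:3]/O`: C5 bears an amino group, and C3 bears a hydroxyl group. The product is `C[CH:7]1[NH:2][CH:5](N)[CH:3]1O`, a saturated ring of four atoms with the methyl, amino and hydroxyl groups on three different ring carbons.

Which bonds must change to get there? C7-C3 forms and N2-C5 forms. C3-C5 drops to a single bond, and C7-N2 drops to a single bond as well. At the saddle point the reacting atoms C7, N2, C5 and C3 form a ring of four atoms.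

Now the question of height needs a convention. For the energies, what follows is electronic energy at B3LYP-D3(BJ)/def2-SVP in the gas phase wherever nothing else is named, with each barrier counted from the separated molecules. The saddle point and the minima on both sides were optimised at that level; each other level is a single point on those geometries.

How high is the barrier at the geometry's own level? The calculation gives a barrier of 50.5 kcal/mol in electronic energy above the separated molecules at B3LYP-D3(BJ)/def2-SVP in the gas phase. What do the two other levels give on the same geometries? The next level yields a barrier of 53.1 kcal/mol in electronic energy above the separated molecules at M06-2X/def2-TZVP//B3LYP-D3(BJ)/def2-SVP in the gas phase. The remaining level yields a barrier of 52.4 kcal/mol in electronic energy above the separated molecules at ωB97M-V/def2-TZVP//B3LYP-D3(BJ)/def2-SVP in the gas phase.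

How does each of these stand against the geometry's own level? Taking them in the same order, in electronic energy in the gas phase, the change from B3LYP-D3(BJ)/def2-SVP to M06-2X/def2-TZVP//B3LYP-D3(BJ)/def2-SVP raises the barrier, counted from the separated molecules, by 2.6 kcal/mol. In electronic energy in the gas phase, the change from B3LYP-D3(BJ)/def2-SVP to ωB97M-V/def2-TZVP//B3LYP-D3(BJ)/def2-SVP raises the barrier, counted from the separated molecules, by 1.9 kcal/mol.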